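`C/[N:1]=[CH:7]/[CH-:4][N+:6]#[C:3]c1cccnc1`

A methyl group sits on N1 and a pyridine ring sits on C3, the two atoms that end up bonded; the pyridine ring is attached through a carbon with one ring carbon between it and the ring nitrogen. The step as drawn is `C/[N:1]=[CH:7]/[CH-:4][N+:6]#[C:3]c1cccnc1>>C[n:1]1[cH:7][cH:4][n:6][c:3]1-c1cccnc1`. As drawn, from left to right, this step is a ring closure of a C-imidoyl nitrile ylide to an imidazole. The reactant is an open chain that runs from N1 through C7, C4 and N6 to C3. N1 is an imine nitrogen, double-bonded to C7, which carries one hydrogen. C4 carries one hydrogen and the negative formal charge, and N6 carries the positive formal charge and a triple bond to C3. The product is a methylated imidazole with the pyridine ring on the carbon between its two nitrogens. Its ring has five members. The one new bond is C3-N1, and it closes the ring. No bond is drawn as broken outright. C7-N1 drops to a single bond, C4-C7 rises to a double bond, and C3-N6, triple on the left, is drawn double on the right. Both formal charges are gone on the product side. N1 is bonded to three carbons there, and C3 to two nitrogens and the pyridine ring. Both levels are run on one set of geometries, from B3LYP-D3(BJ)/def2-SVP; by reaction energy is meant the difference between the reactant and the product, each at its lowest located minimum; the energies are electronic, in the gas phase. From B3LYP-D3(BJ)/def2-SVP to B3LYP-D3(BJ)/def2-TZVP this step's reaction energy goes from -59.5 kcal/mol to -55.8 kcal/mol, a shift of +3.7 kcal/mol. Among the 77 steps counted for this class, the shift has a median of +2.9 kcal/mol, eight of ten from +2.5 kcal/mol to +3.7 kcal/mol; this step is among those counted and lies at the upper end of that span. On a further step of the class, the estimate of the reaction energy at B3LYP-D3(BJ)/def2-TZVP is the value at B3LYP-D3(BJ)/def2-SVP plus 2.9 kcal/mol, give or take 0.8 kcal/mol, as far as that span reaches from the median; the margin tells how well the one level can stand in for the other in this class, not how accurate either is. For this step the rule yields -59.5 kcal/mol plus 2.9 kcal/mol, that is -56.6 kcal/mol; the calculation at B3LYP-D3(BJ)/def2-TZVP has -55.8 kcal/mol; the difference, 0.8 kcal/mol, is inside the margin; without the median shift the two values lie 3.7 kcal/mol apart. With the geometries unchanged, a better level, ωB97M-V/def2-TZVP, gives this step a reaction energy of -66.1 kcal/mol.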